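Which groups sit at the reacting atoms of `C[C:9]1=[C:6](c2ccc(Br)cc2)[CH2:1][CH:4]=[CH:10][CH2:3]1>>C[c:9]1[c:6](-c2ccc(Br)cc2)[cH:1][cH:4][cH:10][cH:3]1.[H][H]`? The ring is six-membered. C9 carries a methyl group, and its neighbour C6 carries a bromophenyl group with the bromine para to the bond that joins the two rings. C1 stands next to C6 and C3 stands next to C9. Each of these two is a methylene carbon: C1 bears H1 and a second hydrogen, and C3 bears H3 and a second hydrogen. C4 and C10 each carry one hydrogen.

How do the two methylene carbons stand to each other? Two atoms separate them on either way round the ring: C6 and C9 on one way, C4 and C10 on the other. The drawn double bonds are C6-C9 and C10-C4, so both neighbours of C1 and both neighbours of C3 are double-bond carbons.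

Which bonds must change on the way to the products? The products are `C[c:9]1[cH:3][cH:10][cH:4][cH:1][c:6]1-c1ccc(Br)cc1` and `[H][H]`. H1 and H3 leave the ring as one molecule: H1-C1 breaks, C3-H3 breaks, and H1-H3 forms. In the ring, C1-C6, C1-C4, C9-C3 and C3-C10 gain double-bond character. C6-C9 and C10-C4, the two drawn double bonds, end as bonds of a benzene ring. The methyl group stays on C9 and the bromophenyl group stays on C6.

How high does the barrier of this step come out?

Each number in a solvent rests on single points at the gas-phase geometries, in electronic energy at B3LYP-D3(BJ)/def2-SVP, and is set against the gas phase; the barrier is counted from the minimum at the reactant end of the path; up to 0.5 kcal/mol counts as about the same. The calculation finds a barrier of 45.2 kcal/mol in the gas phase. With the conductor-like model, acetonitrile lowers the barrier by 0.4 kcal/mol; toluene lowers it by 0.2 kcal/mol: both count as about the same as in the gas phase. With SMD, acetonitrile lowers the barrier by 0.2 kcal/mol; toluene raises it by 0.1 kcal/mol: both count as about the same as in the gas phase. The conductor-like model and SMD lie within 0.5 kcal/mol of each other in the barrier, for each solvent.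

The charges are IAO charges. The named atoms are the six ring carbons C1, C3, C4, C6, C9 and C10 with H3 and H1, the hydrogens drawn on C3 and C1; at them H1-C1 and C3-H3 break, H1-H3 forms, and the six ring bonds C1-C6, C1-C4, C9-C3, C3-C10, C6-C9 and C10-C4 change their order. At the transition state the named atoms bear 0.36 e less charge, signs aside, than at the reactant end of the path. Of every 100 steps computed alike whose named atoms bear over 0.10 e less charge, signs aside, at the transition state, acetonitrile in the conductor-like model lowers the barrier in 31, leaves it about the same in 35 and raises it in 34: this step is one of the 35 with about the same barrier; in SMD acetonitrile leaves this step's barrier about the same.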